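The bonds that have to be made and broken between the labelled atoms stand in the reaction `OC[C:6](/[CH:8]=[CH:2]\[CH:3]=[CH2:7])=[O:9]>>OC[C:6]1=[CH:8][CH:2]=[CH:3][CH2:7][O:9]1`. The step drawn here, read from left to right, is a 6 pi electrocyclic ring closure. The reactant is a neutral, open-chain ketone. Its carbonyl carbon C6 bears the double bond to O9, a hydroxymethyl group and the alkene carbon C8. C8 is doubly bonded to C2, C2 is singly bonded to C3, and C3 is doubly bonded to the methylene end C7. Along the six atoms O9, C6, C8, C2, C3 and C7, three double bonds thus alternate with two single bonds, and O9 and C7 are the two ends of that run. The double bond between C8 and C2 is drawn cis, with C6 and C3 on the same side of it. C8, C2 and C3 each bear one hydrogen, C7 bears two and C6 bears none. The hydroxymethyl group stays as drawn on C6, and none of its bonds changes. One new bond forms: C7-O9 closes the chain. No bond breaks outright in the drawn reaction, and each remaining change is a change of order. C6-O9 drops to a single bond, C2-C8 drops to a single bond, and C7-C3 drops to a single bond. C8-C6 rises to a double bond, and C3-C2 rises to a double bond. The product `OC[C:6]1=[CH:8][CH:2]=[CH:3][CH2:7][O:9]1` is an isomer of the reactant with a ring of six atoms, two carbon-carbon double bonds in that ring and no carbonyl group. O9 now bears two carbons, C6 and C7, C7 is a ring methylene, and C6 bears the hydroxymethyl group outside the ring. Both barriers count from the reactant at its lowest located minimum, at B3LYP-D3(BJ)/def2-SVP, with geometries and harmonic frequencies of that level, as an ideal gas at 298.15 K and 1 atm; in this class one molecule passes through the saddle point. Added here are the changes in zero-point energy and thermal enthalpy and the entropy term, which is minus the temperature times the change in entropy. 23.1 kcal/mol in electronic energy, 24.3 kcal/mol in free energy: a correction of +1.2 kcal/mol. One molecule keeps its translation and nearly all its rotation: the entropy term alone comes to +1.9 kcal/mol. Over 173 counted reactions of the class: a median of +0.8 kcal/mol, 0.0 kcal/mol to +1.3 kcal/mol for four in five; here it lies inside that range. Adding 0.8 kcal/mol to the electronic barrier of each of these reactions gave the one in free energy to within 0.8 kcal/mol in at least four cases in five: the margin to keep. This reaction's own sum, 23.9 kcal/mol, misses the computed 24.3 kcal/mol by 0.4 kcal/mol: inside the margin.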